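`O=[C:6]1[O:11][C@@H:4]2[CH:10]=[CH:7][C@@:5]1(F)[CH:2]=[C:1]2C(F)F>>O=[C:6]=[O:11].FC(F)[c:1]1[cH:4][cH:10][cH:7][c:5](F)[cH:2]1`

`O=[C:6]1[O:11][C@H:4]2[CH:10]=[CH:7][C@:5]1(C(F)(F)F)[CH:2]=[C:1]2C(F)F>>O=[C:6]=[O:11].FC(F)[c:1]1[cH:4][cH:10][cH:7][c:5](C(F)(F)F)[cH:2]1`

As drawn, from left to right, either reaction is a retro-Diels-Alder loss of carbon dioxide from the bicyclic adduct of a 2-pyrone and an alkyne.

The single change between the two structures is the group on C5: a fluorine atom in the fluoro member, a trifluoromethyl group in the trifluoromethyl member. Each reactant is a bicyclic lactone with two bridgehead carbons, C4 and C5. C4 carries a hydrogen atom, and C5 carries the varied group. Three bridges of two atoms join these bridgeheads. In the ester bridge, O11 is bonded to C4 and the carbonyl carbon C6 is bonded to C5. In the second bridge, a double bond links C10, attached to C4, with C7, attached to C5. In the third, a double bond links C1, attached to C4, with C2, attached to C5. C1 bears a difluoromethyl group.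

In both reactions two bonds break, C5-C6 and C4-O11, and the drawing shows no new bond between separate atoms. O11-C6 rises to a double bond, and C6 leaves with its two oxygen atoms as carbon dioxide. The varied group stands directly on a reacting atom: C5 is the carbon that loses its bond to C6. The difluoromethyl group stands next to a reacting atom: C1 is bonded to C4, the carbon that loses its bond to O11. The remaining product is a benzene ring made up of C1, C4, C10, C7, C5 and C2, in which C2 lies between the two substituted carbons.

No structure is optimised anew in the solvent model: the geometries are the gas-phase ones; the barriers are given in electronic energy, all of them at B3LYP-D3(BJ)/def2-SVP; no lower barrier is named where the two lie within 1.0 kcal/mol; the two barriers have the same kind of zero: the reactant at its lowest located minimum.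

In the gas phase one finds a barrier of 13.8 kcal/mol for the fluoro member and of 15.1 kcal/mol for the trifluoromethyl member; between the two lies a gap of 1.3 kcal/mol, the fluoro member being the lower.

In a conductor-like polarizable continuum model of toluene the calculation gives 13.6 kcal/mol for the fluoro member and 14.9 kcal/mol for the trifluoromethyl member; between the two lies a gap of 1.3 kcal/mol, the fluoro member being the lower.

Going from the gas phase to the conductor-like model of toluene, the barrier of the fluoro member moves by -0.2 kcal/mol, that of the trifluoromethyl member by -0.2 kcal/mol: taken as the trifluoromethyl member's barrier less the fluoro member's, the gap is +1.3 kcal/mol before the change and after, the same to the tenth.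

Taking the counted pairs of the class together, 329 pairs of 247 reactions, the sizes of the moves have these medians: 0.5 kcal/mol for a barrier, 0.2 kcal/mol for a gap; for eight of ten gaps the move is 0.4 kcal/mol or less; where the gap is called in the gas phase, in 129 pairs, the order holds in the conductor-like model of toluene in 115, turns in none and is too close to call in 14; this pair is among those counted.

Should a further pair of this class come up, the estimate of the gap in the conductor-like model of toluene is the gap in the gas phase, to within 0.4 kcal/mol in eight cases of ten; the barriers themselves move at least twice as far: 0.5 kcal/mol in the median against 0.2 kcal/mol; these numbers are on the change of medium alone, not on how true the continuum model is.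

This pair's own move of the gap, 0.0 kcal/mol, lies within the 0.4 kcal/mol that covers eight cases of ten; the order of the two holds, with the fluoro member the lower in the gas phase as in the conductor-like model of toluene.

How often such an estimate holds was counted on some computed cases of the class; for further cases it may hold less often.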